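I look at what sits on the reacting atoms in `FC(F)[CH2:6][OH:7].FC(F)(F)c1cccc([N:2]=[CH2:5])c1>>FC(F)[CH:6]=[O:7].FC(F)(F)c1cccc([NH:2][CH3:5])c1`. C6 carries a difluoromethyl group, the oxygen O7 and the hydrogen H6. O7 carries H7. N2 sits on an aryl ring, and that ring carries a trifluoromethyl group. C5 is a methylene end, joined to N2 by a double bond. I commit to the bond list now. H6-C5 forms and H7-N2 forms. H6-C6 breaks and O7-H7 breaks. C6-O7 rises to a double bond. C5-N2 drops to a single bond. So H6 moves from C6 to C5, and H7 moves from O7 to N2. The step drawn here, read from left to right, is an uncatalysed transfer of two hydrogens from an alcohol to an imine.

I set down what the forecaster reasoned from these structures. The forecaster pictured H6 leaving as a hydride and H7 leaving as a proton. The forecaster reasoned that both hydrogens would cross in one cyclic arrangement through a single transition state. That would give one stage with no intervening minimum. The forecaster argued that the difluoromethyl group should make H6 harder to release. That should push the barrier up. A cycle with no metal or acid to organise it should cost energy too. The forecaster thought that H7 would already lean toward N2 in the complex. It concluded that O7-H7 would change before H7-N2. The forecaster reasoned that proton motion would lead while hydride motion would be the hard part, so the transition state should be central.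

Now the calculation. What follows is electronic energy at B3LYP-D3(BJ)/def2-SVP in the gas phase, with each barrier counted from the complex of the two partners, wherever nothing else is named. Bond orders are Wiberg bond orders in the IAO basis and charges are IAO charges. I fix my eye on H6 and H7. The point at 43% of the stretch of the path in which the bonds change has an electronic energy at B3LYP-D3(BJ)/def2-SVP in the gas phase of 28.9 kcal/mol above the complex of the two partners, with 1.53 Å for H6-C5 (bond order 0.33), 1.13 Å for H7-N2 (0.63), 1.26 Å for H6-C6 (0.59), 1.40 Å for O7-H7 (0.26).

Where does the transition state lie? 43% of the stretch of the path in which the bonds change lies before the transition state. The blind forecast that the transition state would be central holds: early or late is judged here by the bond orders: on average the four forming and breaking bonds have come 51% of their way at the transition state (early under 40%, late over 60%), which makes it central; the place on the way, in per cent of the stretch, is a second measure.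

How high is that saddle? The calculation gives a barrier that comes to 35.9 kcal/mol above the complex of the two partners, in electronic energy at ωB97M-V/def2-TZVP//B3LYP-D3(BJ)/def2-SVP in the gas phase. Beside it stands a barrier that comes to 28.9 kcal/mol above the complex of the two partners, in electronic energy at B3LYP-D3(BJ)/def2-SVP in the gas phase. On the height, the blind forecast of 33.0 kcal/mol for the barrier in electronic energy above the complex of the two partners at B3LYP-D3(BJ)/def2-SVP in the gas phase came out 4.1 kcal/mol too high.

How many stages does the path have? The blind forecast that the path would run in one stage holds: the path has a single stage.

Do the bonds change together or one after the other? O7-H7 is half changed at 36% of the stretch of the path in which the bonds change, and H7-N2 is half changed at 36% of that stretch. As for the sequence, the blind forecast that O7-H7 would change before H7-N2 along the path stays open: the calculation does not settle it. For H6, H6-C6 is half changed at 50% of the stretch of the path in which the bonds change, and H6-C5 is half changed at 51% of that stretch.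

Back to H6 and H7 at one more point. The point at 76% of the stretch of the path in which the bonds change has an electronic energy at B3LYP-D3(BJ)/def2-SVP in the gas phase of 13.3 kcal/mol above the complex of the two partners, with 1.13 Å for H6-C5 (bond order 0.83), 1.02 Å for H7-N2 (0.83), 1.77 Å for H6-C6 (0.10), 1.72 Å for O7-H7 (0.07). At 76% of that stretch the path is not yet at its end: the energy there lies 16.5 kcal/mol above the minimum at the product end of the path. Last comes a reaction energy that comes to -3.2 kcal/mol between the minima at the two ends of the path, in electronic energy at B3LYP-D3(BJ)/def2-SVP in the gas phase.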